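The reactant `C[C:1]1=[C:9](CC(C)C)[CH2:6][S:7](=O)(=O)[CH2:3]1` is a five-membered ring of four carbon atoms and one sulfur atom. The sulfur atom S7 carries two oxygen atoms and is bonded to the methylene carbons C3 and C6. Between these two methylene groups lie the carbons of the ring double bond: C1, which bears a methyl group, stands next to C3, and C9, which bears an isobutyl group, stands next to C6. The two ends of the ring therefore carry different substituents. In this step, C6-S7 and C3-S7 break, and sulfur dioxide `O=S=O` leaves the ring. C9-C1 drops to a single bond, while C1-C3 and C6-C9 each rise to a double bond, giving the diene `C=C(C)C(=C)CC(C)C`.

The saddle point of this step and the minima on both sides were optimised at B3LYP-D3(BJ)/def2-SVP in the gas phase, and every other level named below is a single point on those structures. How high is the saddle point above the ring, and what separates the ring from the two products? Energies are given in electronic energy at B3LYP-D3(BJ)/def2-SVP in the gas phase, unless something else is named, and a barrier is counted from the reactant at its lowest located minimum. The climb to the saddle point comes out as a barrier of 23.1 kcal/mol in electronic energy above the reactant at its lowest located minimum at B3LYP-D3(BJ)/def2-SVP in the gas phase. The loss of sulfur dioxide carries an 11.8 kcal/mol reaction energy in electronic energy between the separate, relaxed molecules of the two sides at B3LYP-D3(BJ)/def2-SVP in the gas phase.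

The next level keeps the functional and differs in the basis set alone. What does this single point give? The climb is now a barrier of 27.2 kcal/mol in electronic energy above the reactant at its lowest located minimum at B3LYP-D3(BJ)/def2-TZVP//B3LYP-D3(BJ)/def2-SVP in the gas phase. The reaction is assigned a 15.8 kcal/mol reaction energy in electronic energy between the separate, relaxed molecules of the two sides at B3LYP-D3(BJ)/def2-TZVP//B3LYP-D3(BJ)/def2-SVP in the gas phase. Going from B3LYP-D3(BJ)/def2-SVP to B3LYP-D3(BJ)/def2-TZVP//B3LYP-D3(BJ)/def2-SVP, in electronic energy in the gas phase, raises the barrier, counted from the reactant at its lowest located minimum, by 4.1 kcal/mol.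

The remaining level differs from that of the optimisation in both functional and basis set. What does this single point give? Here the climb is a barrier of 30.2 kcal/mol in electronic energy above the reactant at its lowest located minimum at M06-2X/6-311+G(d,p)//B3LYP-D3(BJ)/def2-SVP in the gas phase. The reaction is assigned a 16.5 kcal/mol reaction energy in electronic energy between the separate, relaxed molecules of the two sides at M06-2X/6-311+G(d,p)//B3LYP-D3(BJ)/def2-SVP in the gas phase. Going from B3LYP-D3(BJ)/def2-SVP to M06-2X/6-311+G(d,p)//B3LYP-D3(BJ)/def2-SVP, in electronic energy in the gas phase, raises the barrier, counted from the reactant at its lowest located minimum, by 7.1 kcal/mol.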